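I begin with the drawing the forecaster saw: `CC(O[C@@:3]([O-:1])(Oc1ccccc1)[NH2+:6][C@@H]1C[C@H]1/C(C)=C/c1ccccc1)(C)C.[O:9]=[c:7]1cccc[nH:10]1>>[OH:1][C@@:3](Oc1ccccc1)(OC(C)(C)C)[NH:6][C@H]1[C@@H](C1)/C(=C/c1ccccc1)C.[OH:9][c:7]1cccc[n:10]1`. The forecaster pictured a two-point shuttle. What happens here is a proton relay via 2-pyridone which converts a zwitterionic tetrahedral adduct into the neutral form.

I read the drawing before I go on. C3 carries O1, N6, a phenoxy group and a tert-butoxy group. In the substrate N6 bears H6 and a positive charge. O1 bears a negative charge. In the pyridone N10 bears H10 and C7 bears O9. Four bonds change as drawn: O1-H10 and H6-O9 form, N6-H6 and N10-H10 break.

Now the barrier, as a forecast. The forecaster reasoned that the charge-separated adduct should be very unstable in the gas phase. It thought that O1 would be an exceptionally strong base and that N6 would be strongly acidic. Neutralising both charges should release a lot of energy. The forecaster concluded that such a downhill step should have a low barrier. It also argued that little reorganisation would be needed.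

I move to the bonds. The forecaster expected an uneven transfer. It judged O1 to be the most powerful driver. H10 should leave N10 first, and N10-H10 should be stretched far beyond its normal length. The forecaster reasoned that O9 would then pull H6 from N6. That second transfer should come behind the other, and N6-H6 should be only moderately stretched, with H6 nearer N6.

That is the whole forecast. I need an energy now. Counting starts at the path's first minimum, with gas-phase free energy (low modes treated after Grimme, at 298 K and 1 atm); in that minimum the molecules form a single complex. The neural network potential OrbMol v2 produced both energies and geometries.

I take the height of the barrier. The climb comes out as a 1.4 kcal/mol barrier. The blind guess of 3.5 kcal/mol for the barrier lies 2.1 kcal/mol over the calculated value. I take the balance of the step next. The step carries a -2.9 kcal/mol reaction energy, from the first minimum to the last, with the products still together as one complex. The start is one located arrangement of the partners, in one conformer, which need not be the lowest.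

Now the geometry, bond by bond. GFN2-xTB yielded the Wiberg bond orders. I begin with the two bonds that form. O1-H10 in the transition state, 1.35 Å, is longer than H6-O9, 1.18 Å. The saddle point has an O1-H10 bond order of 0.28 at the saddle beside an H6-O9 bond order of 0.47. In the products the optimised structures show O1-H10 measuring 0.99 Å at the path's product end and an H6-O9 distance of 0.99 Å at the path's product end.

Two bonds between heavy atoms belong to the same picture. The saddle point has a C3-O1 bond order of 1.19 in the transition state and an O9-C7 bond order of 1.32.

I go to N6-H6. The reactant side has an N6-H6 length of 1.05 Å at the path's start. The saddle point has an N6-H6 bond order of 0.39 at the transition state and an N6-H6 distance of 1.33 Å at the saddle. The guess of 1.18 Å for N6-H6 is 0.15 Å shorter than the calculated value.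

Then N10-H10. The reactant side has an N10-H10 distance of 1.04 Å in the path's first minimum. The saddle point has an N10-H10 bond order of 0.60 at the saddle point and an N10-H10 distance of 1.15 Å in the transition state. The guess of 1.40 Å for N10-H10 is 0.25 Å longer than the calculated value. The guess that H10 would move first does not hold: at the saddle H6 leads, and is already nearer O9 than N6. The potential approximates ωB97M-V with def2-TZVPD. A correction fitted to DFT on steps of this kind lowered the energy of the saddle point by three tenths of a kcal/mol.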